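What can be read off the drawing before any number is asked for? The reactant `N[O:1]/[C:8](=[CH:7]\[CH2:6]O)[NH2:3]` has a double bond between C7 and C8. C8 carries two heteroatom groups: the amino nitrogen N3 and the oxygen O1, which in turn bears a second amino group. C7 is joined to C6, a saturated carbon that holds a hydroxyl group and the hydrogen H6. The products are `[NH2+:3]=[C-:8]/[CH:7]=[CH:6]/O` and `N[OH:1]`. For these to arise, O1-H6 forms, C8-O1 breaks and C6-H6 breaks. C6-C7 and C8-N3 each rise to a double bond, and C8-C7 drops to a single bond. Five of the named atoms, C6, C7, C8, O1 and H6, make up the ring at the transition state; N3 stands outside it.

What would one expect from this alone? The forecaster reasoned that the lone pair on N3 could feed into C8 as the oxygen leaves, so that loosening the carbon-oxygen bond should cost comparatively little. The forecaster argued that the departing oxygen would then become more basic, and that only then would it take the hydrogen from C6. It therefore expected C8-O1 to change before C6-H6. The forecaster pictured a path in two stages through a single transition state, and it expected that transition state to be late. For the height, the forecaster judged that a high-energy product, a middling leaving group and a cramped ring should make the barrier large.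

Before anything is checked, two conventions have to be known. On energies, barriers are counted from the minimum at the reactant end of the path; unless something else is named they are given in electronic energy, in the gas phase, at B3LYP-D3(BJ)/def2-SVP. On the bonds, by bond order is meant the Wiberg bond order in the IAO basis, by charge the IAO charge.

The thing to look at near the start is where H6 stands between C6 and O1, and what the oxygen's bond to C8 is doing there: 24% into the stretch of the path in which the bonds change, the electronic energy at B3LYP-D3(BJ)/def2-SVP in the gas phase stands at 60.3 kcal/mol above the minimum at the reactant end of the path; O1-H6 is 1.49 Å long (bond order 0.18), C8-O1 is 1.50 Å long (0.86), C6-H6 is 1.36 Å long (0.68).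

Where along this stretch does the top lie? In the calculation, the transition state comes at 45% of the stretch of the path in which the bonds change. How high is it? The path's own summit corresponds to a barrier of 78.6 kcal/mol in electronic energy above the minimum at the reactant end of the path at B3LYP-D3(BJ)/def2-SVP in the gas phase. A single-point energy on the same geometries yields a barrier of 82.0 kcal/mol in electronic energy above the minimum at the reactant end of the path at ωB97M-V/def2-TZVP//B3LYP-D3(BJ)/def2-SVP in the gas phase. As to the height, the blind forecast of 48.0 kcal/mol for the barrier in electronic energy above the minimum at the reactant end of the path at B3LYP-D3(BJ)/def2-SVP in the gas phase lies 30.6 kcal/mol under the calculated value.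

Which of the bonds carries the change at that summit? The bond orders say that at the transition state, C6-H6 is further along than C8-O1, and likewise at the transition state, O1-H6 is further along than C8-O1. The blind forecast that the transition state would be late holds: judged by how far the bond changes have come, the transition state is late.

Beyond the top, the question is what remains of the link between C8 and O1 once the hydrogen has found its new partner: 74% into the stretch of the path in which the bonds change, the electronic energy at B3LYP-D3(BJ)/def2-SVP in the gas phase stands at 74.3 kcal/mol above the minimum at the reactant end of the path; O1-H6 is 0.99 Å long (bond order 0.75), C8-O1 is 1.75 Å long (0.46), C6-H6 is 1.99 Å long (0.07).

How do the two bonds to H6 stand to one another over the whole path? The computed profile shows that along the path C6-H6 and O1-H6 change together. Their common midpoint can be named: C6-H6 reaches half of its change at 33% of the stretch of the path in which the bonds change. For the carbon-oxygen bond, C8-O1 reaches half of its change at 65% of that stretch. The sequence, then: the blind forecast that C8-O1 would change before C6-H6 along the path does not hold: along the path C8-O1 lags behind C6-H6. On the number of stages, the forecast that the path would run in two stages does not hold: along the path the bonds change in one stage.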